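Question: how does the step `N#C[C:6]1([NH2:1])C[N:8]1O.[CH2:9]=[CH2:2]>>[H]/[N:1]=[C:6](/C#N)C[N:8](O)[CH2:2][CH3:9]` run, how high is its barrier, and what does its transition state look like, as forecast from the structures alone and as calculated?

The forecaster thought at once of an ene-like group transfer through one ring of reacting atoms. It reasoned that the three-membered ring would give up a ring bond where an ordinary ene partner gives up a pi bond. The forecaster argued that the opening of the small ring and the new cyano-substituted imine would make the step release energy. Against this, the forecaster reasoned that the alkene bears no polarising group, so that the new bonds to carbon would form with scant help from charge. It thought that handing a hydrogen to an unsubstituted alkene carbon would be costly, and that opening the ring at a nitrogen bearing a hydroxyl group would cost something as well. A barrier above those of cycloadditions between activated partners was therefore expected. On geometry, the forecaster reasoned that the release of energy should pull the saddle point toward the reactants, but that the hydrogen would already have to be in flight for the ring bond to give way. The new bond from carbon to hydrogen was expected to be stretched yet clearly forming. The ring bond was expected to be lengthened past a single bond without being severed. Weighing the two, the forecaster concluded that the transition state would be central.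

Now the structures as drawn. To name the molecules, partner A is `N#C[C:6]1([NH2:1])C[N:8]1O`, which bears N1, C6, H1 and N8, and partner B is `[CH2:9]=[CH2:2]`, which bears C2 and C9. In partner A the amino nitrogen N1 and the cyano group both stand on the ring carbon C6, and the ring nitrogen N8 carries the hydroxyl group. H1 passes from N1 to C9: N1-H1 breaks and C9-H1 forms. At the other alkene carbon C2-N8 forms, while N8-C6 breaks and opens the ring. The reacting atoms N1, H1, C9, C2, N8 and C6 make up a ring of six atoms at the transition state.

The hydrogen comes up as the opening question of geometry. The optimised saddle point has N1-H1 measuring 1.26 Å at the transition state and C9-H1 measuring 1.43 Å. For that contact, the forecast of 1.40 Å for C9-H1 is 0.03 Å shorter than the calculated value and counts as a hit. The motion across the saddle point belongs to a single imaginary frequency of 1372i cm-1, in which C9-H1 makes up 54% of the stretching of the four forming and breaking bonds in the imaginary mode and N1-H1 makes up 46% of the stretching of the four forming and breaking bonds in the imaginary mode.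

Next comes the ring bond, which starts with N8-C6 measuring 1.54 Å at the reactant end of the path. At the saddle point the calculation finds N8-C6 measuring 2.28 Å at the transition state, beside C2-N8 measuring 2.18 Å. The forecast of 2.05 Å for N8-C6 is 0.23 Å shorter than the calculated value.

How far have the bonds come? A word on terms: by bond order is meant the Wiberg bond order in the IAO basis, by charge the IAO charge, at B3LYP-D3(BJ)/def2-SVP. For the ring bond, N8-C6 has covered 76% of the way to its product bond order at the transition state, whereas N1-H1 has covered 46% of the way to its product bond order. On the forming side, C9-H1 has covered 41% of the way to its product bond order and C2-N8 has covered 43% of the way to its product bond order. Over all four, on average the four forming and breaking bonds stand at 51% of their change in bond order. As to where the saddle point lies on the path, the blind forecast that the transition state would be central holds: the transition state is central.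

Energies remain, and their convention is this: what follows is electronic energy at M06-2X/def2-TZVP on geometries from B3LYP-D3(BJ)/def2-SVP in the gas phase wherever nothing else is named, with each barrier counted from the complex of the two partners. The two ends of the path are separated by a -27.2 kcal/mol reaction energy in electronic energy between the minima at the two ends of the path at M06-2X/def2-TZVP//B3LYP-D3(BJ)/def2-SVP in the gas phase. The climb to the saddle point comes out as a barrier in electronic energy above the complex of the two partners at M06-2X/def2-TZVP//B3LYP-D3(BJ)/def2-SVP in the gas phase that comes to 52.5 kcal/mol. Set against that number, the blind forecast of 42.0 kcal/mol for the barrier in electronic energy above the complex of the two partners at M06-2X/def2-TZVP//B3LYP-D3(BJ)/def2-SVP in the gas phase lies 10.5 kcal/mol under the calculated value.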